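I look at the drawing: `[CH3:8][OH:4].C[C:9](C)=[N:5]c1cccc(C#N)c1>>[CH2:8]=[O:4].C[CH:9](C)[NH:5]c1cccc(C#N)c1`. C9 carries two methyl groups. C9 is double-bonded to N5. N5 carries an aryl ring, and that ring has a cyano group in the meta position. In the other molecule, C8 carries H8 and is bonded to O4. O4 carries H4.

The step drawn here, read from left to right, is an uncatalysed transfer of two hydrogens from an alcohol to an imine.

I read the changes off the drawing. H8 leaves C8 and lands on C9. H4 leaves O4 and lands on N5. So two bonds break, H8-C8 and O4-H4, and two bonds form, H8-C9 and H4-N5. C8-O4 rises to a double bond. C9-N5 drops to a single bond. That fixes the atoms I track.

Now I ask what one would expect from these structures. The forecaster reasoned that moving a proton between oxygen and nitrogen would be easier than shifting a hydride from carbon to carbon. It expected O4-H4 to change before H8-C8, within one transition state. The forecaster concluded that this gap in timing would give a path in two stages. The forecaster assumed a roughly thermoneutral reaction, so the transition state should be central. The forecaster reasoned that the lack of a catalyst would weigh on the barrier, and it thought that formaldehyde would be a poor oxidation product. It expected the hydride to meet a reluctant carbon at C9.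

I follow the path now. Energies are given in electronic energy at B3LYP-D3(BJ)/def2-SVP in the gas phase, unless something else is named, and a barrier is counted from the complex of the two partners. Bond orders are Wiberg bond orders in the IAO basis. I fix my eye on O4-H4 and H8-C8, the two bonds that break. 3% into the stretch of the path in which the bonds change, the electronic energy at B3LYP-D3(BJ)/def2-SVP in the gas phase stands at 10.4 kcal/mol above the complex of the two partners; H8-C9 is 1.98 Å long (bond order 0.04), H4-N5 is 1.62 Å long (0.15), H8-C8 is 1.10 Å long (0.92), O4-H4 is 0.99 Å long (0.72).

Where does the transition state lie? The transition state lies at 45% of the stretch of the path in which the bonds change. The blind forecast that the transition state would be central holds: judged by how far the bond changes have come, the transition state is central. At that saddle I compare the two bonds to H4 and H8 on the donor side. O4-H4 is further along than H8-C8 at the transition state.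

How high is the saddle? The calculation gives a barrier of 31.7 kcal/mol in electronic energy above the complex of the two partners at B3LYP-D3(BJ)/def2-SVP in the gas phase. Beside it stands a barrier of 38.5 kcal/mol in electronic energy above the complex of the two partners at ωB97M-V/def2-TZVP//B3LYP-D3(BJ)/def2-SVP in the gas phase. Concerning the height, the blind forecast of 38.0 kcal/mol for the barrier in electronic energy above the complex of the two partners at B3LYP-D3(BJ)/def2-SVP in the gas phase came out 6.3 kcal/mol too high.

Do the bonds change together or one after the other? Along the path H4-N5 changes before H8-C8. O4-H4 reaches half of its change at 35% of the stretch of the path in which the bonds change, and H8-C8 reaches half of its change at 50% of that stretch. The blind forecast that O4-H4 would change before H8-C8 along the path holds: along the path O4-H4 changes before H8-C8. On the shape of the path, the forecast that the path would run in two stages does not hold: the path runs in one stage.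

Now I turn to H8-C9 and H4-N5, the two bonds that form. 95% into the stretch of the path in which the bonds change, the electronic energy at B3LYP-D3(BJ)/def2-SVP in the gas phase stands at 15.3 kcal/mol above the complex of the two partners; H8-C9 is 1.12 Å long (bond order 0.83), H4-N5 is 1.02 Å long (0.86), H8-C8 is 1.79 Å long (0.09), O4-H4 is 1.89 Å long (0.04). At 95% of that stretch the path is not yet at its end: the energy there lies 14.5 kcal/mol above the minimum at the product end of the path. The calculation finds a reaction energy of 0.8 kcal/mol in electronic energy between the minima at the two ends of the path at B3LYP-D3(BJ)/def2-SVP in the gas phase.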